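I have `N#CC[C:5]#[N+:1][S-:9].C/[CH:7]=[N:6]/c1ccccc1>>C[C@@H:7]1[C:5](CC#N)=[N:1][S:9][N:6]1c1ccccc1` in front of me: what has to be made and broken here, and what is attached at the reacting atoms?

The step drawn here, read from left to right, is a 1,3-dipolar cycloaddition of a nitrile sulfide to an imine. This way round is one of two ways in which these two partners could add; calculation alone does not settle which way such partners take in an experiment.

Two bonds have to be made, C5-C7 and S9-N6, and neither exists on the left of the arrow. No bond comes apart entirely. C5-N1 is drawn as a triple bond on the left and as a double bond on the right, and C7-N6 drops to a single bond.

Now take the molecules one at a time. The nitrile sulfide is a short chain: S9 is bonded to N1, N1 to C5, and C5 to a methylene group that carries a cyano group. As drawn, N1 bears a formal positive charge and S9 a formal negative charge. In the imine, C7 carries a methyl group and a hydrogen, and N6 carries a phenyl ring.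

The product contains a five-membered ring of one sulfur, two nitrogen and two carbon atoms, and it is drawn with no formal charges. In that ring, N1 has a double bond to C5 and a single bond to S9, and S9 has a second single bond, to N6. N6 now has three single bonds, to C7, to S9 and to the phenyl ring. C7 has four different neighbours, namely the methyl carbon, a hydrogen, C5 and N6, and the product is drawn as one configuration at that centre.

The comparison is of electronic energies in the gas phase; reaction energies are differences between the separate, relaxed molecules of the two sides; one set of geometries, optimised at B3LYP-D3(BJ)/def2-SVP, serves both levels. From M06-2X/def2-TZVP to ωB97M-V/def2-TZVP this step's reaction energy goes from -36.0 kcal/mol to -41.8 kcal/mol: the reaction energy shifts by -5.8 kcal/mol. Over 69 counted steps of this class, the same change of level shifts the reaction energy by -4.5 kcal/mol in the median, by -5.3 kcal/mol to -3.7 kcal/mol in eight of ten; not among those counted, this step lies under that span. For a further step in this class, the reaction energy at ωB97M-V/def2-TZVP is estimated as the one at M06-2X/def2-TZVP less 4.5 kcal/mol, with a margin of 0.8 kcal/mol, that span's farthest reach from its median; it is the shift's spread that the margin measures: how near either level comes to the true value is another matter. On this step: -36.0 kcal/mol less 4.5 kcal/mol gives -40.5 kcal/mol; at ωB97M-V/def2-TZVP the calculation gives -41.8 kcal/mol, a gap of 1.3 kcal/mol, outside the margin.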